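Start from the groups on the reacting atoms in `c1csc([C:7]#[N+:3][O-:5])c1.CO/[CH:2]=[CH:9]/C>>CO[C@H:2]1[O:5][N:3]=[C:7](c2cccs2)[C@@H:9]1C`. C7 carries a thiophene ring and is joined by a triple bond to N3. N3 bears a formal positive charge and is bonded to O5, which bears a formal negative charge. In the other molecule a double bond joins C2 and C9. C2 carries a methoxy group, and C9 carries a methyl group.

Which atoms have to meet? Two bonds form in the drawing. C7-C9 joins the carbon bearing the thiophene ring to the carbon bearing the methyl group. O5-C2 joins the oxygen to the carbon bearing the methoxy group. C9-C2 drops to a single bond, and C7-N3 drops to a double bond. The new ring holds five atoms: C2, O5, N3, C7 and C9.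

As drawn, from left to right, this step is a 1,3-dipolar cycloaddition of a nitrile oxide to an alkene.

How high is the barrier to this step? A barrier has meaning once its convention is stated: the setting, unless another is named: electronic energy, ωB97M-V/def2-TZVP//B3LYP-D3(BJ)/def2-SVP, the gas phase, with a barrier measured from the separated molecules. On that convention the step faces a 12.5 kcal/mol barrier above the separated molecules, in electronic energy at ωB97M-V/def2-TZVP//B3LYP-D3(BJ)/def2-SVP in the gas phase.

Does this saddle point have one barrier, or several? Keep the geometries as they stand and change the level of the energy alone. With the saddle point and the minima on both sides kept as optimised at B3LYP-D3(BJ)/def2-SVP, the barrier in electronic energy above the separated molecules in the gas phase comes to 7.8 kcal/mol at B3LYP-D3(BJ)/def2-SVP, 13.6 kcal/mol at B3LYP/6-31G(d), 9.9 kcal/mol at B3LYP-D3(BJ)/def2-TZVP, 12.1 kcal/mol at M06-2X/6-31G(d) and 12.5 kcal/mol at ωB97M-V/def2-TZVP.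

How far does each of the other levels sit from the one that supplied the geometries? Take these one at a time. For the first of them, with B3LYP-D3(BJ)/def2-SVP as the reference, B3LYP/6-31G(d)//B3LYP-D3(BJ)/def2-SVP gives a barrier, counted from the separated molecules, that is 5.8 kcal/mol higher, in electronic energy in the gas phase. For the second, with B3LYP-D3(BJ)/def2-SVP as the reference, B3LYP-D3(BJ)/def2-TZVP//B3LYP-D3(BJ)/def2-SVP gives a barrier, counted from the separated molecules, that is 2.1 kcal/mol higher, in electronic energy in the gas phase. For the third, with B3LYP-D3(BJ)/def2-SVP as the reference, M06-2X/6-31G(d)//B3LYP-D3(BJ)/def2-SVP gives a barrier, counted from the separated molecules, that is 4.3 kcal/mol higher, in electronic energy in the gas phase.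

Where does the step lead? The structure at its end is `CO[C@H:2]1[O:5][N:3]=[C:7](c2cccs2)[C@@H:9]1C`, with the methoxy group on C2, the methyl group on C9 and the thiophene ring on C7. The step has a reaction energy of -51.0 kcal/mol between the minima at the two ends of the path, in electronic energy at ωB97M-V/def2-TZVP//B3LYP-D3(BJ)/def2-SVP in the gas phase. The path shows a reaction energy of -40.5 kcal/mol between the minima at the two ends of the path, in electronic energy at B3LYP-D3(BJ)/def2-SVP in the gas phase.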